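Bonds to make, with the reacting atoms labelled: `O=c1o[cH:3][c:9](-c2ccccc2)[cH:7][cH:1]1.Cl[C:4]#[CH:2]>>O=C1O[C@H:3]2[C:9](c3ccccc3)=[CH:7][C@@H:1]1[CH:2]=[C:4]2Cl`.

As drawn, from left to right, this step is a Diels-Alder reaction of a 2-pyrone with an alkyne.

C1-C2 and C3-C4 are the two new bonds on the product side, and each joins one molecule to the other. No bond between two atoms is gone on that side; what changes inside each molecule is bond order. The pyrone on the left is a six-membered ring of one oxygen and five carbons, one of them a carbonyl carbon. Written with alternating bonds, it has double bonds at C9-C3 and C1-C7. C9-C3 drops to a single bond, C1-C7 drops to a single bond, and C7-C9 rises to a double bond. Its partner is chloroacetylene, with chlorine on C4 and hydrogen on C2. The triple bond C2-C4 drops to a double bond. The regiochemistry as drawn: C1, the ring carbon next to the carbonyl carbon, bonds to C2, the hydrogen-bearing end, while C3, the ring carbon next to the ring oxygen, bonds to C4, the chlorine-bearing end. C1 and C3 each keep a hydrogen. The phenyl group stands on C9. The product is a single bicyclic lactone with C1 and C3 as its bridgeheads, both stereocentres as drawn. Three bridges link them: the ring oxygen with the carbonyl carbon, then C9 with C7, then C4 with C2.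

In this class two molecules become one; the two reaction energies told here are taken between the separate, relaxed molecules of the two sides, as the product side's energy less the reactant side's; the geometries, the harmonic frequencies and the energies all come from one level, B3LYP-D3(BJ)/def2-SVP in the gas phase. The correction of this step is +4.1 kcal/mol: its reaction energy is -45.3 kcal/mol in electronic energy and -41.2 kcal/mol with zero-point energy. The correction is a change in zero-point energy, the energy that every vibration keeps even at absolute zero: one molecule made from two has more vibrations than the two had together. Taking every class together, over 22,029 computed steps in which two molecules become one, none larger than 28 non-hydrogen atoms, the corrections centre on a median of +4.5 kcal/mol, with four in five between +3.4 kcal/mol and +5.6 kcal/mol; without a class to go by, the estimate is the electronic reaction energy plus 4.5 kcal/mol, give or take 1.1 kcal/mol. That count is mostly of cycloadditions, though, and a whole class of any kind can lie outside its margin. Counting this class alone, 389 steps give a median correction of +4.1 kcal/mol, four in five between +3.7 kcal/mol and +4.6 kcal/mol; this step's own correction lies inside that range. Knowing the class sharpens the estimate: add 4.1 kcal/mol to the electronic reaction energy of a further step to reach the one with zero-point energy, margin 0.5 kcal/mol, as far as that range reaches from the median; what the margin covers is the correction's spread, not the error of a reaction energy. For this step the coarser estimate is -40.8 kcal/mol, the computed value -41.2 kcal/mol: 0.4 kcal/mol away, inside the coarser rule's margin of 1.1 kcal/mol. The class's rule on this step: -45.3 kcal/mol plus 4.1 kcal/mol gives -41.2 kcal/mol, which is the computed value to the tenth; of the two the class's rule lands nearer.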